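`CC(C)(C)[C:1]1([C:5](=O)[N-:8][O:6][C:4](C)=O)CC1`

C1 is a carbon of a three-membered ring, and it carries a tert-butyl group and the carbonyl carbon C5. C5 is bonded to N8, which bears the formal negative charge. N8 is bonded in turn to O6, and O6 carries the acetyl group through C4. The reaction as drawn is `CC(C)(C)[C:1]1([C:5](=O)[N-:8][O:6][C:4](C)=O)CC1>>C[C:4](=O)[O-:6].CC(C)(C)[C:1]1([N:8]=[C:5]=O)CC1`.

The step drawn here, read from left to right, is a Lossen rearrangement of an O-acyl hydroxamate anion to an isocyanate and a carboxylate ion.

What has to change between the two sides? One molecule goes in and two come out. C1-N8 forms, while C1-C5 and N8-O6 break. The C5-N8 bond rises to a double bond. On the right-hand side the formal negative charge stands on O6, in a separate ion, and the ring carbon C1 still carries its tert-butyl group.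

How high is the saddle point between these two sides, and is its height a single number? For the energies from here on, unless something else is named, an energy here is an electronic energy at ωB97M-V/def2-TZVP on geometries from B3LYP-D3(BJ)/ma-def2-SVP (with p functions on hydrogen) in a conductor-like polarizable continuum model of water and a barrier is counted from the reactant at its lowest located minimum; the geometries were optimised in that medium too. The step faces a barrier of 28.0 kcal/mol above the reactant at its lowest located minimum, in electronic energy at ωB97M-V/def2-TZVP//B3LYP-D3(BJ)/ma-def2-SVP (with p functions on hydrogen) in a conductor-like polarizable continuum model of water.

Does the starting point of the count matter? The path traced from the saddle point ends on the reactant side in a minimum, and that minimum is a starting point of its own. Counted from there, the step has a barrier of 27.5 kcal/mol above the minimum at the reactant end of the path, in electronic energy at ωB97M-V/def2-TZVP//B3LYP-D3(BJ)/ma-def2-SVP (with p functions on hydrogen) in a conductor-like polarizable continuum model of water.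

What becomes of the height when the structures stay as they are and only the method for the energy changes? With the saddle point and the minima on both sides kept as optimised at B3LYP-D3(BJ)/ma-def2-SVP (with p functions on hydrogen), the barrier in electronic energy above the reactant at its lowest located minimum in a conductor-like polarizable continuum model of water comes to 23.8 kcal/mol at B3LYP-D3(BJ)/ma-def2-SVP (with p functions on hydrogen), 21.7 kcal/mol at B3LYP-D3(BJ)/def2-TZVP, 29.1 kcal/mol at M06-2X/def2-TZVP, 26.0 kcal/mol at PBE0-D3(BJ)/def2-TZVP and 28.0 kcal/mol at ωB97M-V/def2-TZVP.

And what does the surrounding medium do to the barrier? Three media can be set against the case with none. For the first, the barrier, counted from the reactant at its lowest located minimum, falls by 4.5 kcal/mol on the way from the gas phase into a conductor-like polarizable continuum model of dichloromethane, at B3LYP-D3(BJ)/ma-def2-SVP (with p functions on hydrogen), both on the geometries optimised in a conductor-like polarizable continuum model of water, in electronic energy. For the second, the barrier, counted from the reactant at its lowest located minimum, falls by 5.1 kcal/mol on the way from the gas phase into a conductor-like polarizable continuum model of acetonitrile, at B3LYP-D3(BJ)/ma-def2-SVP (with p functions on hydrogen), both on the geometries optimised in a conductor-like polarizable continuum model of water, in electronic energy. For the third, the barrier, counted from the reactant at its lowest located minimum, falls by 5.2 kcal/mol on the way from the gas phase into a conductor-like polarizable continuum model of water, at B3LYP-D3(BJ)/ma-def2-SVP (with p functions on hydrogen), both on the geometries optimised in a conductor-like polarizable continuum model of water, in electronic energy.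

Where does the step lead once the saddle point is passed? The path has a -32.8 kcal/mol reaction energy between the minima at the two ends of the path, in electronic energy at ωB97M-V/def2-TZVP//B3LYP-D3(BJ)/ma-def2-SVP (with p functions on hydrogen) in a conductor-like polarizable continuum model of water. It also has a -38.9 kcal/mol reaction energy between the minima at the two ends of the path, in electronic energy at B3LYP-D3(BJ)/ma-def2-SVP (with p functions on hydrogen) in a conductor-like polarizable continuum model of water.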